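Start with what is drawn, and with the groups on the reacting atoms: `O=[C:9]1[CH2:2][C@:1](C2CCCC2)(C(F)(F)F)[O:8]1>>O=[C:9]=[O:8].FC(F)(F)[C:1](C1CCCC1)=[CH2:2]`. As drawn, from left to right, this step is a loss of carbon dioxide from a beta-lactone ([2+2] cycloreversion to an alkene).

You are looking at a lactone whose ring has four members: C1, C2, C9 and O8. What does C1 carry? Beyond its two ring bonds, to O8 and to C2, it bears a trifluoromethyl group and a cyclopentyl group. It has no hydrogen, and the drawing gives it a defined configuration as a stereocentre. Next to it stands C2, a methylene carbon with two hydrogens, joined to C1 on one side and to C9 on the other. And C9? It is the carbonyl carbon of the ester group: it holds a carbonyl oxygen that is no ring member, and a single bond to the ring oxygen O8. O8 in turn links C9 to C1.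

Which bonds must change? Two ring bonds break, and they share no atom: C2-C9 breaks, and C1-O8 breaks. The trifluoromethyl and cyclopentyl groups keep their bonds to C1, and no atom comes in from outside.

What do you have at the end? The ring is gone, and in its place stand two new double bonds in two separate molecules. O8-C9 rises to a double bond, giving `O=[C:9]=[O:8]`, where C9 now bears two oxygens. C2-C1 rises to a double bond, giving the alkene `[CH2:2]=[C:1](C1CCCC1)C(F)(F)F`, where C1 bears its two groups and is a stereocentre no more, and C2 is a methylene end.

Both barriers count from the reactant at its lowest located minimum, at B3LYP-D3(BJ)/def2-SVP in the gas phase, with geometries and harmonic frequencies of that level; in this class one molecule passes through the saddle point. The energy that vibrations keep at absolute zero, the zero-point energy, differs between starting point and saddle point: that difference is added. In electronic energy 39.1 kcal/mol, with zero-point energy 36.6 kcal/mol: this reaction's correction comes to -2.5 kcal/mol. In the 170 reactions counted for this class the median correction is -2.4 kcal/mol, four in five from -2.8 kcal/mol to -2.0 kcal/mol. A margin of 0.4 kcal/mol around the electronic barrier less 2.4 kcal/mol took in at least four in five of these reactions: keep it for a further reaction. For this reaction the median correction gives 36.7 kcal/mol, the computed barrier 36.6 kcal/mol: a gap of 0.1 kcal/mol, inside the margin.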